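`O=C[C:2]([CH:7]=[CH2:6])=[CH2:3].c1ccc([CH:1]=[S:4])cc1`

Class, you have to make the new bonds C6-C1 and C3-S4, and to find them you read this drawing: `O=C[C:2]([CH:7]=[CH2:6])=[CH2:3].c1ccc([CH:1]=[S:4])cc1>>O=C[C:2]1=[CH:7][CH2:6][C@H:1](c2ccccc2)[S:4][CH2:3]1`. The step drawn here, read from left to right, is a hetero-Diels-Alder reaction of a diene with a thiocarbonyl compound. What stands on the left? You have a diene, `O=C[C:2]([CH:7]=[CH2:6])=[CH2:3]`, with its chain of four carbons running C3, C2, C7, C6, double bonds at C2-C3 and C6-C7, and a single bond at C7-C2. What sits on that chain? C3 and C6 are methylene ends, C2 carries the formyl group, and C7 carries one hydrogen. And the partner? That is thiobenzaldehyde, `c1ccc([CH:1]=[S:4])cc1`, whose carbon C1 carries the phenyl ring and one hydrogen and is doubly bonded to the sulfur S4. What stands on the right? You get `O=C[C:2]1=[CH:7][CH2:6][C@H:1](c2ccccc2)[S:4][CH2:3]1`, a six-membered ring of five carbons and one sulfur. C6-C1 forms between a methylene end and the thiocarbonyl carbon, and C3-S4 forms between the other methylene end and the sulfur. What happens to the double bonds? C6-C7 drops to a single bond, C2-C3 drops to a single bond, and C1-S4 drops to a single bond. C7-C2 rises to a double bond. C1 is a stereocentre, drawn with one configuration. Electronic energies in the gas phase are used throughout; by reaction energy is meant the difference between the separate, relaxed molecules of the two sides; one set of geometries, optimised at B3LYP-D3(BJ)/def2-SVP, serves both levels. This step's reaction energy reads -40.0 kcal/mol at B3LYP-D3(BJ)/def2-SVP and -44.3 kcal/mol at ωB97M-V/def2-TZVP; that is a shift of -4.3 kcal/mol. In this class, with 160 steps counted, the median shift is -3.8 kcal/mol and eight of ten fall between -5.9 kcal/mol and -1.6 kcal/mol; this step, one of those counted, lies inside that span. For a further step of this class, its reaction energy at B3LYP-D3(BJ)/def2-SVP less 3.8 kcal/mol stands for the one at ωB97M-V/def2-TZVP, with a margin of 2.2 kcal/mol (how far that span reaches from its median); what the margin covers is the shift's spread among the counted steps, not the error of either level; the margin, 2.2 kcal/mol, is more than half of the median's 3.8 kcal/mol: the rule tells which way the reaction energy shifts rather than by how much. Applied to this step, the rule turns -40.0 kcal/mol into -43.8 kcal/mol (less 3.8 kcal/mol); the calculation at ωB97M-V/def2-TZVP has -44.3 kcal/mol, a gap of 0.5 kcal/mol, inside the margin; without the median shift the two values lie 4.3 kcal/mol apart.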